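A: Which bonds form and break in this step? `[Pd:4]([Br:2])([CH2:6][CH2:1]c1ncc(s1)CN1CCN(C(/C1=N/C#N)=O)C)<-[P:3](C1CCCCC1)(C1CCCCC1)c1ccccc1-c1c(OC)cccc1OC>>[PdH:4]<-1(<-[P:3](C2CCCCC2)(C2CCCCC2)c2ccccc2-c2c(cccc2OC)OC)([Br:2])<-[CH:1](c2sc(cn2)CN2CCN(C(/C2=N/C#N)=O)C)=[CH2:6]1`

B: As drawn, Pd4-H1 forms, and C1-H1 breaks; C1 joins Pd4 as part of the bound alkene.

A: Whose structures and numbers are we reading here?

B: A neural network potential named OrbMol v2 supplied the structures and energies.

A: And what name does the step carry?

B: The step is a beta-hydride elimination at palladium.

A: What sits on Pd4?

B: The ligands of Pd4 at the start include a dimethoxybiphenylyl dicyclohexylphosphine and bromide. The third ligand is the organic chain, held through C6, a methylene bonded to C1. C1 carries H1 and a thiazole ring, attached at the ring carbon between sulfur and nitrogen. From the far side of that ring a methylene leads to a piperazine ring with a carbonyl, a cyanoimine beside it, and a methyl on nitrogen. That whole tail stays as drawn; the action belongs to C1, C6 and H1.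

A: How do I read the marks pointing at Pd4 in the end structure?

B: An arrow shows a ligand atom that lends electrons to the metal, and neighbouring carbons with arrows are held side-on as one unit. Pd4 there carries P3, Br2, the former H1 and the alkene made of C1 and C6.

A: What does the drawing leave open at the start? Is H1 already in touch with the metal?

B: At the start H1 and C1 are held by Pd4 in an agostic contact, which the drawing leaves out.

A: And which groups face each other across Pd4?

B: At the start C6 stands across Pd4 from P3, at the end the former H1 from Br2; forms with the ligands rearranged were not computed.

A: What does the moving hydrogen do along the way?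

B: C1-H1 is 1.24 Å at the start and 1.62 Å in the transition state, and at the transition state Pd4-H1 is 1.56 Å, at the end 1.53 Å.

A: And the carbons held by the metal?

B: At the start Pd4-C1 is 2.26 Å, at the saddle point 2.22 Å, and at the start Pd4-C6 is 2.02 Å, at the saddle point 2.13 Å, at the end 2.30 Å. At the transition state C6-C1 measures 1.41 Å; it is 1.47 Å at the start and 1.36 Å at the end.

A: What about the phosphorus and the bromide?

B: Pd4-P3 is 2.36 Å at the start, 2.31 Å in the transition structure and 2.26 Å at the end, and at the start Pd4-Br2 is 2.45 Å, at the transition state 2.50 Å, at the end 2.55 Å.

A: Which level stands behind the energies?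

B: OrbMol v2 imitates ωB97M-V/def2-TZVPD; a small network taught at that level on like steps corrected its electronic energies.

A: What kind of energy is it, and how does the step look on that scale?

B: The zero is the first minimum, in gas-phase electronic energy. H1 makes a climb of 1.3 kcal/mol to the saddle point. The barrier is that of a single initial conformer.

A: Where does the step finish on that scale?

B: The step ends 3.4 kcal/mol below its start.

A: How far can we lean on these energies?

B: In one direction, forward or back, the barrier lies near the method's error. Zero-point energy is not part of the electronic energies, while a hydrogen moves in this step.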